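I start with what is drawn. The reactant `CN(C)C(=O)[C@H:9]1[CH2:2][C:5](=O)[CH2:4]1` is a four-membered ring. C9 carries the dimethylamide group. C5 is the ring ketone carbon. C2 and C4 are the two methylene carbons, each joined to both C9 and C5.

The products are `CN(C)C(=O)[CH:9]=[CH2:4]` and `O=[C:5]=[CH2:2]`. I read the changes off them. C2-C9 breaks. C4-C5 breaks. C2-C5 rises to a double bond in the small fragment. C9-C4 rises to a double bond next to the amide carbonyl. In the transition state, the amide carbonyl is s-cis to the forming C9-C4 double bond.

What would one expect from the drawing alone? The forecaster reasoned that cutting two ring bonds to give a cumulene and an alkene should cost a great deal of energy. It thought the amide group would take something off that cost. The forecaster argued that breaking C2-C9 would put the developing radical or charge character on C9 beside the amide carbonyl and on C2 beside the ketone. It reasoned that the other cut would leave an unsupported primary centre at C4 and an acyl centre at C5, a poorer pair. C2-C9 was therefore expected to change before C4-C5. The forecaster inferred that so uneven and costly a cleavage should have a late transition state. It pictured the two breakings as separate enough that the path would run in two stages.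

Now I walk the path. I fix my conventions before anything else: energies are given in electronic energy at B3LYP-D3(BJ)/def2-SVP in the gas phase, unless something else is named, and a barrier is counted from the minimum at the reactant end of the path. Also, bond orders are Wiberg bond orders in the IAO basis.

I look at the two ring bonds near the reactant end. In the calculation, at 27% of the stretch of the path in which the bonds change the electronic energy at B3LYP-D3(BJ)/def2-SVP in the gas phase is 36.2 kcal/mol above the minimum at the reactant end of the path, with C2-C9 at 2.13 Å (bond order 0.69), C4-C5 at 1.54 Å (0.91).

Where is the top? The transition state lies at 61% of the stretch of the path in which the bonds change. The climb to it comes out as a 48.9 kcal/mol barrier in electronic energy above the minimum at the reactant end of the path at B3LYP-D3(BJ)/def2-SVP in the gas phase. A single point on the same geometry gives a 55.9 kcal/mol barrier in electronic energy above the minimum at the reactant end of the path at ωB97M-V/def2-TZVP//B3LYP-D3(BJ)/def2-SVP in the gas phase. On the height, the blind forecast of 48.0 kcal/mol for the barrier in electronic energy above the minimum at the reactant end of the path at B3LYP-D3(BJ)/def2-SVP in the gas phase was 0.9 kcal/mol too low, which counts as a hit.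

How do the two breaking bonds stand against each other at the top? C2-C9 is further along than C4-C5 at the transition state. I want the midpoints of both changes as well. The path analysis finds that C2-C9 is half changed at 46% of the stretch of the path in which the bonds change, and that C4-C5 is half changed at 67% of that stretch. As to the sequence, the blind forecast that C2-C9 would change before C4-C5 along the path holds: along the path C4-C5 lags behind C2-C9.

Next I ask about the place of the saddle point among the bond changes. The forecast that the transition state would be late does not hold: judged by how far the bond changes have come, the transition state is central.

Then I go on to the product end and look at the same two distances again. There, at 98% of the stretch of the path in which the bonds change the electronic energy at B3LYP-D3(BJ)/def2-SVP in the gas phase is 33.7 kcal/mol above the minimum at the reactant end of the path, with C2-C9 at 2.83 Å (bond order 0.02), C4-C5 at 2.37 Å (0.09).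

One question is left, the form of the whole path. For that, the blind forecast that the path would run in two stages does not hold: the path runs in one stage.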